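The forecaster's first thought, I note, was that this should be a four-centre exchange with nothing but heavy atoms trading partners. Let me lay the structures down for myself before I retell the rest.

The reactant is `C=[C:9](C)[CH:5](C)[CH2:4][O:1]O`. I read it off. C9 carries a methylene double bond and a methyl group. C9 is bonded to C5. C5 carries a methyl group and is bonded to C4. C4 is a methylene carbon bonded to O1, and O1 belongs to the hydroperoxide group. The products are `C[CH:5]=[CH2:4]` and `C=[C:9](C)[O:1]O`. So I can name the changes. C9-O1 forms. C5-C9 breaks. C4-O1 breaks. C5-C4 rises to a double bond. The reacting atoms are C9, C5, C4 and O1, and at the saddle point they make a ring of four atoms.

Now the forecast, kept short. The forecaster reasoned that an exchange squeezed into so small a ring would be intrinsically costly. It thought the oxygen would have to pivot from one carbon to the other with poor overlap. The forecaster judged that the double bond on C9 would give no relief. It expected the two methyl groups to stabilise the carbons that bear them somewhat, and it expected the weak peroxide oxygen to help a little. On the barrier the forecaster concluded that these helps would not change the size of the cost. For the geometry, the forecaster expected the breaking carbon-carbon bond to be stretched beyond a normal single bond but not gone. It expected the new carbon-oxygen bond to be partly made and the tighter contact of the two, since the forecaster thought this bond would have to pay for the two bonds lost. The forecaster pictured both changes as roughly equally advanced, and it expected a transition state in the middle between the two sides.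

That is the whole of the forecast. I turn to the calculation.

The RGD1 data set reports no path followed from this saddle point at a DFT level; it assigned the saddle point to this reaction with a trained classifier. The saddle point and the energies are the set's: electronic energies at B3LYP-D3/TZVP in the gas phase, each side as the set optimised it, each molecule on its own. Ours, at B3LYP-D3(BJ)/def2-SVP on the set's geometries, are the bond orders (Wiberg, IAO basis) and the IAO charges.

I take the geometry of the four-atom ring, bond by bond. For the new bond the optimised saddle point has a C9-O1 distance of 1.63 Å at the transition state. On that contact, the forecast of 1.95 Å for C9-O1 was 0.32 Å too long. Next the carbon-carbon bond that breaks. Here the structure shows a C5-C9 distance of 1.83 Å. The forecast of 2.15 Å for C5-C9 was 0.32 Å too long. The third side of the ring is the old carbon-oxygen bond, and I find a C4-O1 distance of 1.85 Å.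

Lengths alone do not tell me how much bonding is there. I go to the bond orders. The analysis returns C9-O1 with a bond order of 0.64 and C5-C9 with a bond order of 0.60. For the two bonds that break, the bond order of C4-O1 at the transition state, 0.48, is smaller than that of C5-C9, 0.60. The fourth side of the ring comes out as C5-C4 with a bond order of 1.23 at the transition state.

How far has each bond come, as a share of its own change? C9-O1 has made 62% of its change in bond order, and C5-C9 has made 40% of its change in bond order. I commit to that pair: C9-O1 is further along than C5-C9 at the transition state. By this measure the two changes are less evenly advanced than the forecaster pictured. For the remaining bond, C4-O1 has made 50% of its change in bond order at the transition state. Over all of them, the three forming and breaking bonds have made 51% of their change in bond order on average. Where does the saddle point stand between the two sides? The blind forecast that the transition state would be central holds: the transition state is central.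

Only the energies are left. I begin with the balance of the two sides, which is a reaction energy that comes to 18.6 kcal/mol. For the back reaction the data set has a 58.5 kcal/mol reverse barrier above the separate products. The forward climb comes out as a barrier of 77.0 kcal/mol above the reactant. As to that height, the blind forecast of 62.0 kcal/mol for the barrier was 15.0 kcal/mol too low.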